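`N[C@@H:9]([CH:1]=O)[C:8](O)=[O:5]`

Look with me at a ring of four atoms: C1, C9, C8 and O5. Every bond that changes in this reaction lies in that ring. You start from `N[C@@H:9]([CH:1]=O)[C:8](O)=[O:5]`. In it, C9 is the carbon that bears the amino group, and it holds two carbonyl carbons. One is C1, the carbon of the formyl group. The other is C8, the carbon of the acid group, and O5 is the doubly bonded oxygen on C8. You end at `N/[CH:9]=[C:8](\O)[O:5][CH:1]=O`, where the formyl carbon sits on oxygen.

What must happen to get from one drawing to the other? C9-C1 breaks. C1-O5 forms. C9-C8 rises to a double bond. C8-O5 drops to a single bond. The formyl group thus moves from carbon to oxygen across the ring, and what was an acid group becomes an alkene carbon with two oxygens on it.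

Three questions are open. Do the two bonds at C1 change together or one after the other? Where on the path does the transition state lie? How high is it?

Two conventions come before we walk the path. On the words, by bond order is meant the Wiberg bond order in the IAO basis. On the energies, what follows is electronic energy at B3LYP-D3(BJ)/def2-SVP in the gas phase wherever nothing else is named, with each barrier counted from the minimum at the reactant end of the path.

Begin at the reactant end of the stretch and look at C1. How close is it to O5 there, and how is it held by C9? The calculation gives you this starting position: 1% into the stretch of the path in which the bonds change, the electronic energy at B3LYP-D3(BJ)/def2-SVP in the gas phase stands at 12.0 kcal/mol above the minimum at the reactant end of the path; C1-O5 is 2.59 Å long (bond order 0.03), C9-C1 is 1.62 Å long (0.85).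

Now keep your eye on the same two distances and move on to the top of the profile. Where is that top? According to the calculation, the transition state lies at 52% of the stretch of the path in which the bonds change. And how does C1 stand between its two partners there? In the computed structure, 52% into the stretch of the path in which the bonds change, the electronic energy at B3LYP-D3(BJ)/def2-SVP in the gas phase stands at 51.1 kcal/mol above the minimum at the reactant end of the path; C1-O5 is 1.82 Å long (bond order 0.41), C9-C1 is 2.21 Å long (0.27).

Compare the two bond orders at that point for yourself, and then ask about the sequence. Which of the two bonds at C1 moves first? The calculation finds that along the path C9-C1 changes before C1-O5.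

That leaves the height. For the climb from the reactant minimum to the four-membered ring at the top, the calculation gives a barrier of 51.1 kcal/mol in electronic energy above the minimum at the reactant end of the path at B3LYP-D3(BJ)/def2-SVP in the gas phase. What does a second functional on the same geometries say? It gives a barrier of 53.0 kcal/mol in electronic energy above the minimum at the reactant end of the path at ωB97M-V/def2-TZVP//B3LYP-D3(BJ)/def2-SVP in the gas phase.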